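Let us begin with what the forecaster has on the board, and what it lacks. It has the two drawn structures, `CC(C)=[C:2]([C-:7]=[NH2+:5])[CH3:6]` and `CC(C)=[C:2]=[C:7]([NH2:5])[CH3:6]`, the list of bonds that change, the method and the medium. It has no energy, no length, no bond order from the calculation.

We can read the drawing ourselves. The methyl carbon C6 sits on C2. Next to C2 stands C7, drawn with a negative formal charge and a double bond to the positively charged nitrogen N5. In the product the methyl group sits on C7. C6-C2 breaks, C6-C7 forms, C7-N5 drops to a single bond, and C2 ends up as the middle carbon of a cumulated pair of double bonds.

Now the reasoning from the structures alone. The forecaster pictured C7 as a carbene carbon that the neighbouring amino group stabilises through its lone pair. It reasoned that such a centre would welcome the electrons of a migrating group only reluctantly. It thought that a methyl group should migrate with greater reluctance than a hydrogen, since its directional orbital would have to be shared between two centres at once. The forecaster concluded that both features should push the barrier up. The forecaster pictured C6 bridging C2 and C7 in a three-centre arrangement, and it expected both partial bonds to be stretched to almost equal lengths. It guessed that the saddle point would sit midway along the path.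

We turn to the optimised geometry, starting with the bond being made. The saddle point has C6-C7 measuring 1.86 Å at the transition state, and the forecast of 1.88 Å for C6-C7 is 0.02 Å longer than the calculated value and counts as a hit. For the bond being given up, the same structure shows C6-C2 measuring 1.91 Å; here the forecast of 1.90 Å for C6-C2 is 0.01 Å shorter than the calculated value and counts as a hit.

The next question is how far each bond has come, and for that we need a convention: charges are IAO charges and bond orders are Wiberg bond orders in the IAO basis, at B3LYP-D3(BJ)/def2-SVP. On that footing, C6-C7 has covered 49% of the way to its product bond order at the transition state, and C6-C2 has covered 53% of the way to its product bond order. As to where the saddle point lies on the path, the blind forecast that the transition state would be central holds: the transition state is central.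

What remains is the height of the climb. One more convention on the board: energies are given in electronic energy at ωB97M-V/def2-TZVP//B3LYP-D3(BJ)/def2-SVP in the gas phase, unless something else is named, and a barrier is counted from the minimum at the reactant end of the path. For the methyl shift the calculation yields a barrier of 49.0 kcal/mol in electronic energy above the minimum at the reactant end of the path at ωB97M-V/def2-TZVP//B3LYP-D3(BJ)/def2-SVP in the gas phase. The blind forecast of 38.0 kcal/mol for the barrier in electronic energy above the minimum at the reactant end of the path at ωB97M-V/def2-TZVP//B3LYP-D3(BJ)/def2-SVP in the gas phase lies 11.0 kcal/mol under the calculated value.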